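`[H]/N=C(ON)/[N:5]=[CH:3]\C`

Let us start with the bonds. N5-H3 forms and C3-H3 breaks, and that is all the drawn structures ask for. We write the reactant as `[H]/N=C(ON)/[N:5]=[CH:3]\C` and the product as `[H]/N=C(ON)/[NH+:5]=[C-:3]\C`. In the reactant, H3 sits on C3, which also carries a methyl group and is doubly bonded to N5. In the product, the former H3 sits on N5, which is now drawn with a positive formal charge, and C3 is drawn with a negative one. The hydrogen moves from one atom to its direct neighbour, so at the saddle point the reacting atoms H3, C3 and N5 form a ring of three atoms. The rest of the molecule, the imine nitrogen with its hydrogen and the oxygen that carries the amino group, is drawn the same on both sides.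

Now we put our questions on the board. How high is the barrier for this shift of H3? What do the other levels give on the same set of optimised structures? By how much does each of them differ from the level of the geometry?

Here we need a convention for the energies: unless something else is named, an energy here is an electronic energy at B3LYP-D3(BJ)/def2-SVP in the gas phase, and a barrier is counted from the minimum at the reactant end of the path.

With that settled, we write the climb to the saddle point level by level: the barrier in electronic energy above the minimum at the reactant end of the path in the gas phase, always with the saddle point and the minima on both sides as optimised at B3LYP-D3(BJ)/def2-SVP, comes to 82.8 kcal/mol at B3LYP-D3(BJ)/def2-SVP, 82.5 kcal/mol at B3LYP/def2-SVP, 83.4 kcal/mol at M06-2X/def2-TZVP and 83.1 kcal/mol at ωB97M-V/def2-TZVP.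

The reaction energies get their own corner of the board. At the geometry's own level the calculation finds a reaction energy of 38.2 kcal/mol in electronic energy between the minima at the two ends of the path at B3LYP-D3(BJ)/def2-SVP in the gas phase. Next to it we write a reaction energy of 38.3 kcal/mol in electronic energy between the minima at the two ends of the path at B3LYP/def2-SVP//B3LYP-D3(BJ)/def2-SVP in the gas phase. Then comes a reaction energy of 38.0 kcal/mol in electronic energy between the minima at the two ends of the path at M06-2X/def2-TZVP//B3LYP-D3(BJ)/def2-SVP in the gas phase. The fourth entry in this corner is a reaction energy of 37.2 kcal/mol in electronic energy between the minima at the two ends of the path at ωB97M-V/def2-TZVP//B3LYP-D3(BJ)/def2-SVP in the gas phase.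

Now the shifts of the barrier, in the same order of levels. In electronic energy in the gas phase, the change from B3LYP-D3(BJ)/def2-SVP to B3LYP/def2-SVP//B3LYP-D3(BJ)/def2-SVP moves the barrier, counted from the minimum at the reactant end of the path, by 0.3 kcal/mol, which counts as about the same. In electronic energy in the gas phase, the change from B3LYP-D3(BJ)/def2-SVP to M06-2X/def2-TZVP//B3LYP-D3(BJ)/def2-SVP moves the barrier, counted from the minimum at the reactant end of the path, by 0.5 kcal/mol, which counts as about the same. In electronic energy in the gas phase, the change from B3LYP-D3(BJ)/def2-SVP to ωB97M-V/def2-TZVP//B3LYP-D3(BJ)/def2-SVP moves the barrier, counted from the minimum at the reactant end of the path, by 0.3 kcal/mol, which counts as about the same.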